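`CC(C)O[C:2]1=[C:8](C)[CH2:5][N:7]=[N:3][CH2:6]1`

A: Start with the ring of the reactant, which has six atoms. C2 carries the isopropoxy group through its oxygen, C8 carries a methyl group, and a double bond joins the two. C5 and C6 are methylene carbons. C5 stands between C8 and N7, and C6 stands between C2 and N3, so the isopropoxy group sits next to one methylene carbon and the methyl group next to the other.

B: And the two nitrogens?

A: They are joined by a double bond, and each holds one methylene carbon. With labels, the step runs `CC(C)O[C:2]1=[C:8](C)[CH2:5][N:7]=[N:3][CH2:6]1>>CC(C)O[C:2]([C:8](C)=[CH2:5])=[CH2:6].[N:3]#[N:7]`.

B: What class of step is that?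

A: As drawn, from left to right, this step is a retro-Diels-Alder loss of dinitrogen from a 3,6-dihydropyridazine to a diene.

B: Then read the changes off the drawing.

A: C6-N3 breaks and C5-N7 breaks. C6-C2 rises to a double bond, C8-C5 rises to a double bond, N3-N7 rises to a triple bond, and C2-C8 drops to a single bond. The nitrogen pair leaves as dinitrogen.

B: That gives me the bonds and leaves the energy open. How high is the climb to the saddle point? When one saddle point can carry several numbers, which one is "the barrier"? How much does each added term shift it, and what happens on a change of level?

A: What follows is electronic energy at ωB97M-V/def2-TZVP on geometries from B3LYP-D3(BJ)/def2-SVP in the gas phase wherever nothing else is named, with each barrier counted from the reactant at its lowest located minimum. For this saddle point, the calculation finds a barrier in electronic energy above the reactant at its lowest located minimum at ωB97M-V/def2-TZVP//B3LYP-D3(BJ)/def2-SVP in the gas phase that comes to 14.3 kcal/mol.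

B: Go through the kinds of energy, beginning with the vibrational term.

A: Zero-point energy is the vibrational energy that a molecule keeps even in its lowest state. With that term included, the step has a barrier in electronic energy with zero-point energy above the reactant at its lowest located minimum at ωB97M-V/def2-TZVP//B3LYP-D3(BJ)/def2-SVP in the gas phase that comes to 12.7 kcal/mol.

B: Enthalpy next?

A: For enthalpy, the step shows a barrier in enthalpy above the reactant at its lowest located minimum at ωB97M-V/def2-TZVP//B3LYP-D3(BJ)/def2-SVP in the gas phase that comes to 12.8 kcal/mol.

B: And free energy?

A: The harmonic treatment of free energy yields a barrier in free energy (harmonic, 1 atm) above the reactant at its lowest located minimum at ωB97M-V/def2-TZVP//B3LYP-D3(BJ)/def2-SVP in the gas phase that comes to 12.4 kcal/mol. Treating the low modes after Grimme, the calculation arrives at a barrier in free energy (low modes after Grimme, 1 atm) above the reactant at its lowest located minimum at ωB97M-V/def2-TZVP//B3LYP-D3(BJ)/def2-SVP in the gas phase that comes to 12.5 kcal/mol.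

B: What about the other standard state?

A: The harmonic treatment there yields a barrier in free energy (harmonic, 1 M) above the reactant at its lowest located minimum at ωB97M-V/def2-TZVP//B3LYP-D3(BJ)/def2-SVP in the gas phase that comes to 12.4 kcal/mol. The Grimme treatment there yields a barrier in free energy (low modes after Grimme, 1 M) above the reactant at its lowest located minimum at ωB97M-V/def2-TZVP//B3LYP-D3(BJ)/def2-SVP in the gas phase that comes to 12.5 kcal/mol.

B: What do these corrections come to on the level that produced the geometries?

A: Going from electronic energy to electronic energy with zero-point energy at B3LYP-D3(BJ)/def2-SVP in the gas phase lowers the barrier, counted from the reactant at its lowest located minimum, by 1.6 kcal/mol. Going from electronic energy to enthalpy at B3LYP-D3(BJ)/def2-SVP in the gas phase lowers the barrier, counted from the reactant at its lowest located minimum, by 1.5 kcal/mol. Going from electronic energy to free energy (harmonic, 1 atm) at B3LYP-D3(BJ)/def2-SVP in the gas phase lowers the barrier, counted from the reactant at its lowest located minimum, by 1.9 kcal/mol.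

B: Now keep the structures and change the level. What does each one give?

A: Keeping the structures of the saddle point and of the minima on both sides as B3LYP-D3(BJ)/def2-SVP gave them, the barrier in electronic energy above the reactant at its lowest located minimum in the gas phase is 11.2 kcal/mol at B3LYP-D3(BJ)/def2-SVP, 10.7 kcal/mol at B3LYP-D3(BJ)/6-31G(d), 14.0 kcal/mol at M06-2X/6-31G(d) and 14.3 kcal/mol at ωB97M-V/def2-TZVP.

B: How do the shifts against the level of the geometries come out?

A: In electronic energy in the gas phase, the change from B3LYP-D3(BJ)/def2-SVP to B3LYP-D3(BJ)/6-31G(d)//B3LYP-D3(BJ)/def2-SVP moves the barrier, counted from the reactant at its lowest located minimum, by 0.5 kcal/mol, which counts as about the same. In electronic energy in the gas phase, the change from B3LYP-D3(BJ)/def2-SVP to M06-2X/6-31G(d)//B3LYP-D3(BJ)/def2-SVP raises the barrier, counted from the reactant at its lowest located minimum, by 2.7 kcal/mol.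

B: Where does the step lead?

A: The step has a reaction energy in electronic energy between the minima at the two ends of the path at B3LYP-D3(BJ)/def2-SVP in the gas phase that comes to -34.3 kcal/mol.

B: It also has a reaction energy in electronic energy between the minima at the two ends of the path at ωB97M-V/def2-TZVP//B3LYP-D3(BJ)/def2-SVP in the gas phase that comes to -39.1 kcal/mol.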